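At the reactant end two molecules lie side by side, with every bond still as drawn. One is `CC(C)[C:9]#[N+:4][O-:6]`, an isopropyl group on C9, then N4 with a formal positive charge and O6 with a formal negative one. The other is `C[C:3](CO)=[CH2:7]`, whose double bond joins the methylene end C7 to C3, the carbon that bears a methyl group and a hydroxymethyl group.

What has to happen to reach `CC(C)[C:9]1=[N:4][O:6][C@:3](C)(CO)[CH2:7]1`? C9-C7 forms and O6-C3 forms. The triple bond C9-N4 drops to a double bond, and the double bond C7-C3 drops to a single bond. The product holds a ring of five atoms: C9, N4, O6, C3 and C7.

This leaves several things open. How high is the climb? Where on the way does the saddle point come? Do the bond changes run in one stage or in several? How do C9-C7 and O6-C3 stand at chosen places along the way?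

Two conventions are needed to read the answers. For the energies, barriers are counted from the complex of the two partners; unless something else is named they are given in electronic energy, in the gas phase, at B3LYP-D3(BJ)/def2-SVP. For the electronic structure, charges are IAO charges and bond orders are Wiberg bond orders in the IAO basis.

The look goes to the two gaps that must close, from C9 to C7 and from O6 to C3. The computed path shows that at 25% of the stretch of the path in which the bonds change the electronic energy at B3LYP-D3(BJ)/def2-SVP in the gas phase is 13.9 kcal/mol above the complex of the two partners, with C9-C7 at 2.23 Å (bond order 0.25), O6-C3 at 2.53 Å (0.14).

Where is the top of the climb? In the calculation the transition state comes at 29% of the stretch of the path in which the bonds change. As a verdict on its position, judged by how far the bond changes have come, the transition state is early.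

How high is that top? The optimised saddle point, in which the reacting atoms form a ring of five atoms, stands for a barrier in electronic energy above the complex of the two partners at B3LYP-D3(BJ)/def2-SVP in the gas phase that comes to 14.0 kcal/mol. A single-point energy on the same geometry yields a barrier in electronic energy above the complex of the two partners at ωB97M-V/def2-TZVP//B3LYP-D3(BJ)/def2-SVP in the gas phase that comes to 17.8 kcal/mol.

Is there a pause anywhere between the partners and the ring? On this matter along the path the bonds change in one stage.

How do the two new bonds come along within that course? For the carbon-carbon bond, C9-C7 reaches half of its change at 40% of the stretch of the path in which the bonds change. For the oxygen-carbon bond, O6-C3 reaches half of its change at 58% of that stretch.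

What remains is the product end, where the ring atoms have taken their new neighbours and the two contacts can be read as bonds of the ring. There the path ends its changes: at 99% of the stretch of the path in which the bonds change the electronic energy at B3LYP-D3(BJ)/def2-SVP in the gas phase is 31.5 kcal/mol below the complex of the two partners, with C9-C7 at 1.53 Å (bond order 0.98), O6-C3 at 1.62 Å (0.80).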